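Two bonds have to be made in `C/[N+:5]([CH2-:6])=[CH:2]/C#N.C[C:1]#[C:7]C(F)(F)F>>C[N:5]1[CH2:6][C:1](C)=[C:7](C(F)(F)F)[C@H:2]1C#N`: C2-C7 and C6-C1. Nothing leaves either partner: every atom on the left stands on the right as well.

Take the left-hand partner, `[CH2-:6]/[N+:5](C)=[CH:2]\C#N`, atom by atom. It is a chain of three atoms, C6, N5 and C2. C6 is a methylene end with a formal negative charge. N5 bears a methyl group and a formal positive charge, and a double bond runs from this nitrogen to C2, which carries one hydrogen and the cyano group. The right-hand partner, `C[C:1]#[C:7]C(F)(F)F`, is an alkyne with a carbon-carbon triple bond between C1 and C7. C1 carries a methyl group and C7 carries the trifluoromethyl group.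

So the chain has two carbon ends, the triple bond has two carbon ends, and the labels say which pairs up with which. C2, with its cyano group, bonds to C7, with its trifluoromethyl group. C6, the methylene end, bonds to C1, with its methyl group. Now count round the new skeleton: N5, C6, C1, C7, C2 and back to N5. That is a five-membered ring with one nitrogen in it, as drawn in `C[C:1]1=[C:7](C(F)(F)F)[C@@H:2](C#N)[N:5](C)[CH2:6]1`. C7-C1 drops to a double bond, the one double bond of that ring. The double bond from the nitrogen to C2 is gone in the drawing, N5 has three single bonds, and both formal charges have vanished. C2 is now a ring carbon with its hydrogen and cyano group, drawn with a defined configuration.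

How high is the barrier to this ring closure?

No structure was relaxed in a solvent: each number there rests on single points at the gas-phase geometries and is set against the gas phase; energies are electronic, at B3LYP-D3(BJ)/def2-SVP, the barrier counted from the complex of the two partners; 0.5 kcal/mol or less counts as about the same. For this step the calculation gives a barrier of 9.3 kcal/mol in the gas phase. C1 keeps its methyl group and C7 keeps its trifluoromethyl group through this step. In the conductor-like model acetonitrile lowers the barrier by 2.1 kcal/mol and toluene lowers it by 1.0 kcal/mol. In SMD acetonitrile lowers the barrier by 1.6 kcal/mol and toluene lowers it by 0.2 kcal/mol: the second counts as about the same as in the gas phase. For toluene SMD leaves the barrier 0.8 kcal/mol above the conductor-like model's, the larger of the two gaps between the models. By charge is meant the IAO charge. The labelled atoms are C2, N5 and C6 of the three-atom chain and C1 and C7 of the triple bond: C2-C7 and C6-C1 form at them, C7-C1 drops to a double bond, and C6-N5 is drawn as a single bond on both sides. The labelled atoms bear 0.20 e less charge, whatever its sign, at the transition state than at the reactant end of the path. Of every 100 steps computed alike whose labelled atoms bear over 0.10 e less charge, signs aside, at the transition state, acetonitrile in the conductor-like model lowers the barrier in 31, leaves it about the same in 36 and raises it in 33: this step is one of the 31 with the lower barrier; in SMD acetonitrile lowers this step's barrier.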